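What sits on the reacting atoms? In `C[C:3](N)=[O:9]` the carbon C3 carries a methyl group and an amino group and is doubly bonded to O9. In `[H]/N=[N:5]\[CH2:6]C` the nitrogen N5 is doubly bonded to a nitrogen that bears a hydrogen, and it is singly bonded to the methylene carbon C6, which carries a methyl group.

Which bonds change? The reaction of channel 2 is drawn as `C[C:3](N)=[O:9].[H]/N=[N:5]\[CH2:6]C>>[H]/N=[N:5]\[C@:3](C)(N)[O:9][CH2:6]C`. A new bond N5-C3 forms. A new bond C6-O9 forms. The bond C6-N5 breaks. The bond C3-O9 drops to a single bond. The four reacting atoms C3, O9, C6 and N5 make up a ring of four atoms at the transition state.

Is there a fork? Both channels change the same four bonds. Channel 2 is drawn with the product `[H]/N=[N:5]\[C@:3](C)(N)[O:9][CH2:6]C` and channel 1 with `[H]/N=[N:5]\[C@@:3](C)(N)[O:9][CH2:6]C`. The two drawn products differ only in the stereo descriptor at C3, the carbon that has four different groups in the product. They are mirror images, and the two channels are one and the same reaction, which gives both enantiomers. Any gap between the numbers of the two channels comes only from the shapes of the structures computed, not from the hand drawn.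

What would one expect of two such channels? The forecaster reasoned that the channels, as drawn, differ only in the sense of the new stereocentre at C3. The forecaster argued that neither reactant has a stereocentre and that the gas phase offers no chiral partner. It reasoned that the two transition states should therefore be mirror images, alike in every bond length. Any difference between the barriers would, in the forecaster's view, come only from numerical noise or from different arrangements of the ethyl or methyl groups. The two barriers were expected to be the same.

How do the two saddle points look side by side? A word on terms comes before the comparison: by bond order is meant the Wiberg bond order in the IAO basis, at B3LYP-D3(BJ)/def2-SVP on the data set's geometries. On geometry and on the shares of change, the two channels are about the same in the N5-C3 distance, the C6-O9 distance, the C6-N5 distance, the share of its change in bond order that N5-C3 has made, the share of its change in bond order that C6-O9 has made and the share of its change in bond order that C6-N5 has made, all at the transition state. On their position, the transition state is central in both channels.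

Which of the changing bonds has made the greater share of its change at each saddle point? For channel 2, at the transition state of channel 2, C6-O9 is less advanced than N5-C3, and at the transition state of channel 2, C6-O9 is less advanced than C6-N5. For channel 1, at the transition state of channel 1, C6-O9 is less advanced than N5-C3, and at the transition state of channel 1, C6-O9 is less advanced than C6-N5.

How are the energies counted? The convention is this: unless something else is named, an energy here is an electronic energy at B3LYP-D3/TZVP in the gas phase, and a barrier is counted from the separate reactants, each as the data set optimised it on its own. The energies are the RGD1 data set's own, at B3LYP-D3/TZVP; the set assigned each saddle point to its reaction with a trained classifier and reports no path followed from any of them at a DFT level; bond orders and charges are ours, at B3LYP-D3(BJ)/def2-SVP on the data set's geometries.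

What does the reaction cost between the two sides? The calculation finds that the reaction energy in electronic energy at B3LYP-D3/TZVP in the gas phase (between the molecules of the two sides, each as the data set optimised it on its own) on channel 1, 11.7 kcal/mol, and that on channel 2, 11.7 kcal/mol, are about the same.

How high are the two barriers? On which of the two stands above the other: the blind forecast that the two barriers would come out about the same does not hold for the structures computed: the barrier in electronic energy at B3LYP-D3/TZVP in the gas phase (above the separate reactants, each as the data set optimised it on its own) on channel 1, 69.0 kcal/mol, is higher than that on channel 2, 62.9 kcal/mol. Exact mirror images have equal energies, so this shows only that the two computed saddle points differ in shape, not that either enantiomer is favoured.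

How wide is the gap between them? By the calculation, the barrier in electronic energy at B3LYP-D3/TZVP in the gas phase (above the separate reactants, each as the data set optimised it on its own) of channel 2 lies 6.1 kcal/mol below that of channel 1. On the size of that gap: the blind forecast of 0.1 kcal/mol for the gap between the two barriers in electronic energy at B3LYP-D3/TZVP in the gas phase (above the separate reactants, each as the data set optimised it on its own) came out 6.0 kcal/mol too small.

What can be said of the outcome? No winner is named among these channels: they are the same reaction, and the data set holds further channels from this reactant that are not told here.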